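`C(/C1=CC(O[C@@H]1O)=O)=C\[C@H]1C(=C)[C@@H:4]([CH2:7][C@@H]2[C@]1(C)CCCC2(C)C)[O:3][C:1](C)=[O:5]`

Look with me at the acetate on C4 in this drawing: `C(/C1=CC(O[C@@H]1O)=O)=C\[C@H]1C(=C)[C@@H:4]([CH2:7][C@@H]2[C@]1(C)CCCC2(C)C)[O:3][C:1](C)=[O:5]>>C(=C\[C@@H]1[C@@]2(C)CCCC([C@@H]2[CH:7]=[CH:4]C1=C)(C)C)/C1=CC(=O)O[C@@H]1O.[OH:5][C:1](C)=[O:3]`. C4 carries the ester oxygen O3, and O3 is bonded to the carbonyl carbon C1, which bears the carbonyl oxygen O5 and a methyl group. C4 has two carbon neighbours in the ring: C7, which bears H7, and a ring carbon with an exocyclic methylene group.

Read left to right, the step is a loss of acetic acid from an acetate.

Which bonds have to change? O5-H7 forms, while C4-O3 and C7-H7 break. In the drawn products, C4-C7 becomes a double bond, O3-C1 becomes a double bond and C1-O5 drops to a single bond.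

What would you look for, going only by these structures? The forecaster pictured O5 reaching back to take H7 from C7. It reasoned that the carbon-oxygen bond would stretch ahead of the proton transfer, leaving C4 partly positive. The forecaster argued that this charge would be shared into the neighbouring double bond. That sharing should lower the barrier compared with a simple alkyl acetate. It should also let the carbon-oxygen bond stretch further at the transition state. And the proton? The forecaster expected it to sit between its two partners, somewhat closer to O5 than a symmetric position would put it.

You need reference lengths. The computed structures have C4-O3 at 1.45 Å at the path's start and C7-H7 at 1.09 Å at the path's start. Across the step you find O5-H7 measuring 0.98 Å at the end of the path.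

Now to the saddle point: what do these bonds look like there? The optimised structure shows an O5-H7 separation of 1.39 Å and C4-O3 at 2.09 Å and C7-H7 at 1.26 Å at the saddle point. The guess of 1.27 Å for O5-H7 turned out 0.12 Å too short. For the bond to the ester oxygen, the forecast of 2.20 Å for C4-O3 proved 0.11 Å too long.

How do the bond orders describe this same structure? The Wiberg bond orders are those of GFN2-xTB. Here you have O5-H7 with a bond order of 0.29 at the transition state, C4-O3 with a bond order of 0.24 and C7-H7 with a bond order of 0.51. Around the carbonyl carbon and between the two ring atoms, the structure has C1-O5 with a bond order of 1.42, O3-C1 with a bond order of 1.49 and C4-C7 with a bond order of 1.34.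

Now for the energies: numbers mean gas-phase electronic energy, counted from the minimum on the reactant side. The neural network potential OrbMol v2 supplied both geometries and energies. The potential imitates ωB97M-V in def2-TZVPD. A small network taught on like steps at the potential's target DFT level adjusted the electronic energies and left the geometries unchanged.

How high is the climb? The computation finds a 49.0 kcal/mol barrier. The blind guess of 40.0 kcal/mol for the barrier turned out 9.0 kcal/mol too low. The barrier belongs to a single starting conformer.

And where do the products lie? The step carries a 5.7 kcal/mol reaction energy, between the path's two minima, the products lying together as one complex. Electronic energies contain no zero-point energy, while a hydrogen moves in this step.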